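What could the forecaster see, and what was hidden from it? It saw the two drawn molecules, the list of bonds that change, the method and the medium. It saw no energy, no length and no bond order from the calculation.

What is there to read off the drawing? The whole step is `[CH:5]#[N+:1][O-:2].N#CCOC(=O)[CH:3]=[CH2:9]>>N#CCOC(=O)[C@@H:3]1[CH:5]=[N:1][O:2][CH2:9]1`. To fix the names, partner A is `[CH:5]#[N+:1][O-:2]`, which bears N1, O2 and C5, and partner B is `[CH2:9]=[CH:3]C(=O)OCC#N`, which bears C3 and C9. In partner A the three atoms C5, N1 and O2 stand in a row, with a formal positive charge on N1 and a formal negative charge on O2. In partner B the carbon C3 carries the ester group and C9 is the methylene end. C5-C3 forms and O2-C9 forms, so a ring of five atoms closes, and in the drawn product C3-C9 drops to a single bond and C5-N1 drops from a triple to a double bond. The product is `N#CCOC(=O)[C@@H]1C=NOC1`.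

How did the reasoning go from there to a barrier? The forecaster reasoned that the filled orbital of the three-atom partner would interact with the empty orbital of the alkene. It thought that joining C5 to the carbon with the ester group should be the less easy of the two possible pairings, and that the barrier should therefore be somewhat raised. It also expected the two molecules to settle into a complex before reacting, so that a barrier counted from that complex would come out above one counted from the free molecules.

And the lengths? The forecaster expected both new bonds to form in a single event but to unequal extent. It guessed that C5-C3 would be the shorter partial bond and that O2-C9 would be somewhat longer. The forecaster argued that both partial bonds would still be long and that both molecules would be only mildly distorted, so the transition state should lie early on the path.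

Which question comes next for a sceptic? Geometry, for which only the optimised saddle point is needed. There the reacting atoms form a ring of five atoms, with the ester carbonyl group s-cis to the reacting C3-C9 double bond, and the carbon-carbon contact shows a C5-C3 distance of 2.22 Å at the transition state. On that contact, the forecast of 2.24 Å for C5-C3 came out 0.02 Å too long, which counts as a hit. What of the contact to oxygen? The same structure has an O2-C9 distance of 2.18 Å. The forecast of 2.32 Å for O2-C9 came out 0.14 Å too long, which counts as a hit. For scale, the finished ring shows a C5-C3 distance of 1.52 Å at the product end of the path and an O2-C9 distance of 1.45 Å.

A length alone does not say how much of a bond exists, so what has to be known next is the bond order, and what that term means here: the bond orders are of Wiberg's kind, in the IAO basis and the charges are IAO charges, at B3LYP-D3(BJ)/def2-SVP. By that count C5-C3 has made 30% of its change in bond order at the transition state, and O2-C9 has made 31% of its change in bond order. The existing bonds can be asked too: the alkene shows a C3-C9 bond order of 1.56, and the three-atom unit a C5-N1 bond order of 2.17 and an N1-O2 bond order of 1.42. As to where on the path this saddle point lies, the blind forecast that the transition state would be early holds: this is an early transition state.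

How high is it, and counted from where? A convention has to be fixed beforehand: barriers are counted from the complex of the two partners; unless something else is named they are given in electronic energy, in the gas phase, at B3LYP-D3(BJ)/def2-TZVP//B3LYP-D3(BJ)/def2-SVP. What does reaching the saddle-point shape cost each molecule? In the calculation, the 19.7 kcal/mol of electronic energy to distort partner A, the 4.6 kcal/mol of electronic energy to distort partner B and the electronic interaction energy of -16.7 kcal/mol between them add up to the barrier of 7.6 kcal/mol in electronic energy above the separated molecules at B3LYP-D3(BJ)/def2-SVP in the gas phase. What lies at the far end of the path? The ring closure comes with a -28.9 kcal/mol reaction energy in electronic energy between the minima at the two ends of the path at B3LYP-D3(BJ)/def2-TZVP//B3LYP-D3(BJ)/def2-SVP in the gas phase. That leaves the climb from the complex, for which the computed path has a 16.5 kcal/mol barrier in electronic energy above the complex of the two partners at B3LYP-D3(BJ)/def2-TZVP//B3LYP-D3(BJ)/def2-SVP in the gas phase. Against this number, the blind forecast of 14.5 kcal/mol for the barrier in electronic energy above the complex of the two partners at B3LYP-D3(BJ)/def2-TZVP//B3LYP-D3(BJ)/def2-SVP in the gas phase came out 2.0 kcal/mol too low, which counts as a hit. For steps much like this one the more reliable ωB97M-V/def2-TZVP puts the reaction energy about 11 kcal/mol lower than B3LYP-D3(BJ)/def2-TZVP does, which would make it about -40 kcal/mol for this step. ωB97M-V/def2-TZVP also gives this step a barrier of 18.2 kcal/mol above the complex of the two partners, though it may overshoot there.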